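The bonds to be made and broken are read from the labelled reaction `C[C@@H:2]1[O:9][CH:8]=[C:1]1OC(F)(F)F>>C/[CH:2]=[C:1](\OC(F)(F)F)[CH:8]=[O:9]`. As drawn, from left to right, this step is a four-electron ring opening of a 2H-oxete. The reactant is a four-membered ring of C1, C2, O9 and C8, with one oxygen atom and three carbon atoms. Its ring bonds are O9-C2, O9-C8, C8-C1 and C1-C2, and the drawn double bond lies between C8 and C1. One bond breaks: O9-C2, the ring bond between the oxygen and the saturated ring carbon. No bond forms between atoms that are apart in the reactant. The other three changes concern bonds that stay in place and alter their order. O9-C8 rises to a double bond. C1-C2 rises to a double bond. C8-C1 drops to a single bond. C2 is the one tetrahedral ring atom: it carries a methyl group and a hydrogen, and it is a stereocentre, drawn with a defined configuration. C8 carries a hydrogen. C1 carries a trifluoromethoxy group, attached through its oxygen, and bears no hydrogen. O9 has its two ring bonds and nothing else. The product has no ring. New in it are an aldehyde carbonyl, O9-C8, and an alkene, C1-C2. C2 now bears the methyl group and a hydrogen on a trigonal carbon, and its stereocentre is gone. C1 bears the trifluoromethoxy group and the aldehyde carbon C8. The alkene is drawn with the methyl group and the trifluoromethoxy group on the same side of C1-C2. Counted from the reactant at its lowest located minimum: electronic energies, gas phase, geometries from B3LYP-D3(BJ)/def2-SVP throughout. Between B3LYP-D3(BJ)/def2-SVP and B3LYP-D3(BJ)/def2-TZVP this step's barrier moves by -1.7 kcal/mol: from 22.6 kcal/mol to 20.9 kcal/mol. Eight of ten of the 206 steps of its class computed alike show a move between -2.4 kcal/mol and -1.3 kcal/mol, with a median of -1.8 kcal/mol: this step lies inside that span. A next step of this class computed alike: its barrier at B3LYP-D3(BJ)/def2-SVP plus the class's median, give or take 0.6 kcal/mol, is what to expect at B3LYP-D3(BJ)/def2-TZVP: it held in eight of ten or more of these steps. This step's own sum, 20.8 kcal/mol, misses its barrier at B3LYP-D3(BJ)/def2-TZVP by 0.1 kcal/mol: within the allowance; with nothing added the two barriers lie 1.7 kcal/mol apart; this step is itself among the 206 steps counted.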